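Look first at what sits on the reacting atoms. The diene `[CH2:9]=[CH:2][CH:7]=[CH2:1]` carries only hydrogens, and its ends are C9 and C1. In the enone `C[C:4]1=[CH:5]CCC1=O`, C4 bears a methyl group and is joined to the carbonyl carbon of the five-membered ring, while C5 bears one hydrogen. What has to happen? C9-C4 forms and C1-C5 forms. C2-C7 rises to a double bond. C9-C2, C7-C1 and C4-C5 each drop to a single bond. The reacting atoms make a ring of six atoms at the exo transition state, and the product is `C[C@@]12CC=CC[C@@H]1CCC2=O`.

How high should the climb be? The forecaster reasoned that the carbonyl group next to the ring double bond would make the addition easier than for a plain alkene. It reasoned that turning C4 into a quaternary carbon would push the barrier back up. The diene was also expected to pay for taking its bent shape. For the reaction energy, the forecaster argued that trading two pi bonds for two sigma bonds should release a great deal of energy, and that the quaternary carbon and the fused skeleton would take some of it back.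

Now you need a convention: energies are given in electronic energy at ωB97M-V/def2-TZVP//B3LYP-D3(BJ)/def2-SVP in the gas phase, unless something else is named, and a barrier is counted from the separated molecules. The saddle point stands at a 22.7 kcal/mol barrier in electronic energy above the separated molecules at ωB97M-V/def2-TZVP//B3LYP-D3(BJ)/def2-SVP in the gas phase. On that climb, the blind forecast of 22.0 kcal/mol for the barrier in electronic energy above the separated molecules at ωB97M-V/def2-TZVP//B3LYP-D3(BJ)/def2-SVP in the gas phase came out 0.7 kcal/mol too low, which counts as a hit. The product side lies at a reaction energy of -39.7 kcal/mol in electronic energy between the separate, relaxed molecules of the two sides at ωB97M-V/def2-TZVP//B3LYP-D3(BJ)/def2-SVP in the gas phase. The blind forecast of -38.0 kcal/mol for the reaction energy in electronic energy between the separate, relaxed molecules of the two sides at ωB97M-V/def2-TZVP//B3LYP-D3(BJ)/def2-SVP in the gas phase came out 1.7 kcal/mol too high, which counts as a hit.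

Which other numbers belong to this same saddle point? Walk through the kinds of energy. With vibrations at rest included you get a 24.9 kcal/mol barrier in electronic energy with zero-point energy above the separated molecules at ωB97M-V/def2-TZVP//B3LYP-D3(BJ)/def2-SVP in the gas phase. Next comes a 23.7 kcal/mol barrier in enthalpy above the separated molecules at ωB97M-V/def2-TZVP//B3LYP-D3(BJ)/def2-SVP in the gas phase. Then comes a 38.3 kcal/mol barrier in free energy (harmonic, 1 atm) above the separated molecules at ωB97M-V/def2-TZVP//B3LYP-D3(BJ)/def2-SVP in the gas phase. What does the treatment of low modes after Grimme do? It touches the entropy alone and leaves the other thermal terms harmonic, letting the entropy of each vibration lie between that of a harmonic oscillator and that of a free rotor, closer to the rotor the softer the vibration. Treated that way, the same step has a 38.4 kcal/mol barrier in free energy (low modes after Grimme, 1 atm) above the separated molecules at ωB97M-V/def2-TZVP//B3LYP-D3(BJ)/def2-SVP in the gas phase. Change the standard state and you read a 36.5 kcal/mol barrier in free energy (low modes after Grimme, 1 M) above the separated molecules at ωB97M-V/def2-TZVP//B3LYP-D3(BJ)/def2-SVP in the gas phase.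

Now the levels of theory: with the saddle point and the minima on both sides kept as optimised at B3LYP-D3(BJ)/def2-SVP, the barrier in electronic energy above the separated molecules in the gas phase comes to 16.3 kcal/mol at B3LYP-D3(BJ)/def2-SVP, 27.4 kcal/mol at B3LYP/6-31G(d), 16.1 kcal/mol at B3LYP-D3(BJ)/6-31G(d), 20.2 kcal/mol at B3LYP-D3(BJ)/def2-TZVP and 22.7 kcal/mol at ωB97M-V/def2-TZVP. Against the geometry's own level, going from B3LYP-D3(BJ)/def2-SVP to B3LYP/6-31G(d)//B3LYP-D3(BJ)/def2-SVP, in electronic energy in the gas phase, raises the barrier, counted from the separated molecules, by 11.1 kcal/mol. Likewise, going from B3LYP-D3(BJ)/def2-SVP to B3LYP-D3(BJ)/def2-TZVP//B3LYP-D3(BJ)/def2-SVP, in electronic energy in the gas phase, raises the barrier, counted from the separated molecules, by 3.9 kcal/mol. And the medium? For acetonitrile, going from the gas phase to the SMD (solvation model based on density) continuum model of acetonitrile at B3LYP-D3(BJ)/def2-SVP, in electronic energy, moves the barrier, counted from the separated molecules, by 0.3 kcal/mol, which counts as about the same. For toluene, going from the gas phase to the SMD (solvation model based on density) continuum model of toluene at B3LYP-D3(BJ)/def2-SVP, in electronic energy, moves the barrier, counted from the separated molecules, by 0.8 kcal/mol, which counts as about the same.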